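In `O=[C:3]1[C@@H:7]2C[C@@H](Cl)[C@@H:1]([CH:5]=[CH:2]2)[O:8]1`, C3 carries the carbonyl oxygen and is bonded to O8 and C7. C1 carries O8 and sits next to the chlorine-bearing carbon and C5. C7 sits next to a methylene carbon and C2, and C5 and C2 share the one carbon-carbon double bond. C3 and O8 make up a two-atom bridge across a six-membered carbocycle.

The whole step as drawn: `O=[C:3]1[C@@H:7]2C[C@@H](Cl)[C@@H:1]([CH:5]=[CH:2]2)[O:8]1>>O=[C:3]=[O:8].Cl[C@@H]1C[CH:7]=[CH:2][CH:5]=[CH:1]1`.

The step drawn here, read from left to right, is a retro-Diels-Alder loss of carbon dioxide from the bicyclic adduct of a 2-pyrone and an alkene.

Two bonds break, C7-C3 and C1-O8. C2-C5 drops to a single bond, while C7-C2, C5-C1 and O8-C3 each rise to a double bond.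

From the structures one would expect six electrons to move in a cyclic array, and that should mean a single passage through one transition state with no intermediate. C1-O8 was expected to lengthen first, because the departing oxygen could accept electron density. The forecaster judged C7-C3 to be the stronger bond, and it reasoned that C3 would have to wait until the oxygen was free. The barrier should reflect two sigma bonds breaking with only partial compensation from the developing diene conjugation and the second carbonyl. Carbon dioxide would be a very stable fragment to lose, so the overall change was expected to stay moderate and the transition state should sit midway between reactant and products.

Now the path. Throughout, energies are given in electronic energy at B3LYP-D3(BJ)/def2-SVP in the gas phase and a barrier is counted from the minimum at the reactant end of the path, unless something else is named. Also, bond orders are Wiberg bond orders in the IAO basis and charges are IAO charges.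

Keep an eye on C7-C3 and C1-O8: 3% into the stretch of the path in which the bonds change, the electronic energy at B3LYP-D3(BJ)/def2-SVP in the gas phase stands at 9.6 kcal/mol above the minimum at the reactant end of the path; C7-C3 is 1.53 Å long (bond order 0.92), C1-O8 is 1.64 Å long (0.80).

Where does the transition state lie? 51% of the stretch of the path in which the bonds change lies before the transition state. The blind forecast that the transition state would be central holds: judged by how far the bond changes have come at the transition state, 53% on average (under 40% early, over 60% late), the transition state is central; the per cent of the stretch says where it lies on the way, which is another measure.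

Do the two bonds change together or one after the other? The blind forecast that C1-O8 would change before C7-C3 along the path holds: along the path C1-O8 changes before C7-C3. For C1-O8 on its own, C1-O8 is half changed at 37% of the stretch of the path in which the bonds change. The matching mark for the carbon-carbon bond: C7-C3 is half changed at 60% of that stretch.

On the shape of the profile, the blind forecast that the path would run in one stage holds: the path has a single stage.

How high is the climb? Computed, it comes to a barrier of 38.9 kcal/mol above the minimum at the reactant end of the path, in electronic energy at ωB97M-V/def2-TZVP//B3LYP-D3(BJ)/def2-SVP in the gas phase. Beside it stands a barrier of 31.6 kcal/mol above the minimum at the reactant end of the path, in electronic energy at B3LYP-D3(BJ)/def2-SVP in the gas phase. The blind forecast of 31.0 kcal/mol for the barrier in electronic energy above the minimum at the reactant end of the path at B3LYP-D3(BJ)/def2-SVP in the gas phase turned out 0.6 kcal/mol too low, which counts as a hit.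

Then C7-C3 and C1-O8 again: 99% into the stretch of the path in which the bonds change, the electronic energy at B3LYP-D3(BJ)/def2-SVP in the gas phase stands at 10.2 kcal/mol above the minimum at the reactant end of the path; C7-C3 is 2.38 Å long (bond order 0.08), C1-O8 is 2.50 Å long (0.02).

From the point at 99% of that stretch the energy has 20.7 kcal/mol yet to fall to the minimum at the product end of the path. The calculation gives a -10.5 kcal/mol reaction energy between the minima at the two ends of the path, in electronic energy at B3LYP-D3(BJ)/def2-SVP in the gas phase.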